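Student: How high is the barrier of this step, and what should I allow for on a next step of its class?

Tutor: Start with the groups on the reacting atoms, in the step as drawn: `[OH+]=C([C:3](F)=[CH2:1])/[CH:4]=[CH:6]/c1ccccc1>>OC1=[CH:4][C@@H:6](c2ccccc2)[CH2:1][C+:3]1F`. The step drawn here, read from left to right, is a Nazarov cyclisation.

The reactant is a cation, and its formal positive charge stands on the oxygen of a protonated carbonyl group. The carbon that carries this oxygen has no label, and it has two arms. On one side sits C3, which bears a fluorine atom and is double-bonded to the methylene end C1. On the other side sits C4, which bears one hydrogen and is double-bonded to C6, and C6 bears one hydrogen and a phenyl group. Read along the chain, the atoms run C1, C3, the oxygen-bearing carbon, C4, C6, with C1 and C6 as its two ends. The reacting atoms carry different groups. C1 has two hydrogens and nothing else beyond C3, while C6 has the phenyl group directly on it. The fluorine atom stands on C3, next to the end C1.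

Now the bonds. C1-C6 forms and joins the two ends of the chain. It is the one new bond, and no bond breaks. C1-C3 drops to a single bond, and C4-C6 drops to a single bond.

What is new in the product, `OC1=[CH:4][C@@H:6](c2ccccc2)[CH2:1][C+:3]1F`, is a five-membered carbon ring, closed by C1-C6. C6 is now a stereocentre bearing the phenyl group, C3 bears the fluorine atom and the formal positive charge, and the hydroxyl group stands on a ring carbon double-bonded to C4.

Geometries from B3LYP-D3(BJ)/def2-SVP; on them electronic energies in the gas phase, barriers from the reactant at its lowest located minimum. The barrier of this step: 23.9 kcal/mol at M06-2X/def2-TZVP; 22.2 kcal/mol at ωB97M-V/def2-TZVP; the move, -1.7 kcal/mol. The class's own record, 130 steps computed alike: a median move of -0.7 kcal/mol, eight of ten from -1.4 kcal/mol to -0.2 kcal/mol: this step lies under the lower end of that span. What to allow for on a next step of this class computed alike: 0.7 kcal/mol around the barrier at M06-2X/def2-TZVP with the class's median added, as in eight of ten or more of these steps. For this step the sum is 23.2 kcal/mol and the barrier at ωB97M-V/def2-TZVP 22.2 kcal/mol: 1.0 kcal/mol apart, outside the allowance; without the median added the miss is 1.7 kcal/mol; this step is one of the 130 steps counted.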